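What barrier does the step `[N-:1]=[N+:3]=[O:6].COC(=O)O[CH:4]=[C:9](C)C>>COC(=O)O[C@H:4]1[N:1]=[N:3][O:6][C:9]1(C)C` have, and what does its transition state look like? The forecaster saw the structures and the bonds that change, and it saw no number of the calculation. The step drawn here, read from left to right, is a 1,3-dipolar cycloaddition of nitrous oxide to an alkene. Partner A is `[N-:1]=[N+:3]=[O:6]`, which bears N1, N3 and O6, and partner B is `COC(=O)O[CH:4]=[C:9](C)C`, which bears C4 and C9. In the drawn product, C4 carries the oxygen of the carbonate group and C9 carries two methyl groups. N1-C4 and O6-C9 form, so a ring of five atoms closes through C4, N1, N3, O6 and C9. O6-N3 and C9-C4 each drop to a single bond.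

The forecaster reasoned that partner A was a weak dipole with a low-lying occupied orbital. It reasoned that donation from the carbonate oxygen and the two methyl groups would help only somewhat. The forecaster thought that bending the dipole would cost energy, and it guessed a barrier above the complex from that cost. The forecaster argued that N1 was the more reactive end of the dipole, so it guessed a well-developed N1-C4 bond at the saddle point. The forecaster reasoned that O6 was the poorer end, and it guessed a longer O6-C9 distance. The forecaster concluded that the saddle point would be central.

The first thing to settle is the height of the climb. Unless the sentence names something else, read every energy as electronic energy at ωB97M-V/def2-TZVP on geometries from B3LYP-D3(BJ)/def2-SVP in the gas phase and every barrier as measured from the complex of the two partners. On the geometries optimised at B3LYP-D3(BJ)/def2-SVP, the saddle point's and those of the minima on both sides, the barrier in electronic energy above the complex of the two partners in the gas phase comes to 29.7 kcal/mol at B3LYP-D3(BJ)/def2-SVP, 31.5 kcal/mol at B3LYP-D3(BJ)/def2-TZVP, 32.7 kcal/mol at M06-2X/6-31G(d), 33.2 kcal/mol at ωB97X-D/6-311+G(d,p) and 33.7 kcal/mol at ωB97M-V/def2-TZVP. The blind forecast of 28.0 kcal/mol for the barrier in electronic energy above the complex of the two partners at ωB97M-V/def2-TZVP//B3LYP-D3(BJ)/def2-SVP in the gas phase turned out 5.7 kcal/mol too low. Beyond the saddle point the path ends in the ring, with a -9.4 kcal/mol reaction energy at ωB97M-V/def2-TZVP//B3LYP-D3(BJ)/def2-SVP in the gas phase, in electronic energy, between the minima at the two ends of the path.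

What does the climb cost each partner? The electronic distortion energy of partner B at B3LYP-D3(BJ)/def2-SVP in the gas phase, 11.1 kcal/mol, is smaller than that of partner A, 35.6 kcal/mol. Against that stands an electronic interaction energy of -21.8 kcal/mol between the two distorted partners at the transition state at B3LYP-D3(BJ)/def2-SVP in the gas phase. The frontier orbitals of the two partners are the place to look for the direction of charge flow, and there the gap from the HOMO of partner A to the LUMO of partner B at B3LYP-D3(BJ)/def2-SVP, 9.6 eV, is larger than the gap from the HOMO of partner B to the LUMO of partner A at B3LYP-D3(BJ)/def2-SVP, 5.9 eV. How much charge has moved at the saddle point? By bond order is meant the Wiberg bond order in the IAO basis, by charge the IAO charge, at B3LYP-D3(BJ)/def2-SVP. Partner B has given up 0.20 e of charge at the transition state, and partner A has taken up 0.20 e of charge at the transition state.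

How far have the bonds come? Along the path the bonds change in one stage. The saddle point shows an N1-C4 bond order of 0.43 at the transition state and an O6-C9 bond order of 0.30. The bonds already present in the partners stand at an O6-N3 bond order of 1.39, a C9-C4 bond order of 1.40 and an N1-N3 bond order of 2.08. N1-C4 stands at 44% of its change in bond order, and O6-C9 stands at 34% of its change in bond order. On average the two forming bonds stand at 39% of their change in bond order. The blind forecast that the transition state would be central does not hold: the saddle point is early.

Last come the lengths. The finished ring has N1-C4 at 1.48 Å at the product end of the path and O6-C9 at 1.46 Å. The optimised saddle point has N1-C4 at 2.02 Å at the transition state. The forecast of 2.05 Å for N1-C4 turned out 0.03 Å too long, which counts as a hit. The bond at the oxygen end comes in with O6-C9 at 2.12 Å. The forecast of 2.35 Å for O6-C9 turned out 0.23 Å too long.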